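Exam question: what happens, bond by bond, along the path of `C/[CH:2]=[S+:6]/[O-:4].CC[C:5]#[C:9]C(=O)OC>>CC[C:5]1=[C:9](C(=O)OC)[C@H:2](C)[S:6][O:4]1`, where does the transition state lie, and how high is the barrier?

The answer starts at the reactant end of the path, with two separate molecules. In the sulfine, C2 carries a methyl group and one hydrogen and is joined by a double bond to S6. S6 carries the formal positive charge and is joined by a single bond to O4, which carries the formal negative charge. The atoms C2, S6 and O4 make a chain with a carbon at one end and an oxygen at the other. In the alkyne, C5 and C9 are joined by a triple bond. C5 carries an ethyl group and C9 carries the ester group.

The right-hand side shows what has to change. The drawn product holds a ring of five atoms: C2, S6, O4, C5 and C9. C2 is joined to C9 and O4 is joined to C5, so two bonds form, C2-C9 and O4-C5. The carbon end of the sulfine is thus bonded to the alkyne carbon with the ester group, and the oxygen end to the alkyne carbon with the ethyl group. In the same step C2-S6 drops to a single bond, and C9-C5 goes from a triple bond to a double bond as drawn. The ring as drawn carries no formal charges, and C2 is a stereocentre in it.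

The step drawn here, read from left to right, is a 1,3-dipolar cycloaddition of a sulfine (a thiocarbonyl oxide) to an alkyne.

The open points are these. Where on the path does the transition state lie? Do C2-C9 and O4-C5 change together or one after the other? How high is the barrier, and what energy separates the two ends of the path?

Unless something else is named, an energy here is an electronic energy at B3LYP-D3(BJ)/def2-SVP in the gas phase, and a barrier is counted from the complex of the two partners. By bond order is meant the Wiberg bond order in the IAO basis.

The two pairs of atoms to watch are C2 with C9 and O4 with C5, the pairs that are bonded in the ring. The first place to look is on the climb, at the gaps between these pairs.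

26% into the stretch of the path in which the bonds change, the electronic energy at B3LYP-D3(BJ)/def2-SVP in the gas phase stands at 16.4 kcal/mol above the complex of the two partners; C2-C9 is 2.44 Å long (bond order 0.18), O4-C5 is 2.16 Å long (0.22).

Next comes the top of the climb, the saddle point. Where does it stand? The transition state lies at 34% of the stretch of the path in which the bonds change. Judged by how far the bond changes have come, the transition state is early. Its height comes out as a barrier of 17.3 kcal/mol in electronic energy above the complex of the two partners at B3LYP-D3(BJ)/def2-SVP in the gas phase. Beside it stands a barrier of 23.8 kcal/mol in electronic energy above the complex of the two partners at ωB97M-V/def2-TZVP//B3LYP-D3(BJ)/def2-SVP in the gas phase.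

Now the two new bonds, set against each other. At the transition state, O4-C5 and C2-C9 are about equally far along. The midpoint of each bond change is the next thing to look at. C2-C9 is half changed at 45% of the stretch of the path in which the bonds change, and O4-C5 is half changed at 46% of that stretch. For the step as a whole, the path runs in one stage.

The last place to look is near the close of that stretch, at the same two pairs of atoms.

97% into the stretch of the path in which the bonds change, the electronic energy at B3LYP-D3(BJ)/def2-SVP in the gas phase stands at 38.8 kcal/mol below the complex of the two partners; C2-C9 is 1.56 Å long (bond order 0.96), O4-C5 is 1.38 Å long (1.05). At 97% of that stretch the path is not yet at its end: the energy there lies 22.8 kcal/mol above the minimum at the product end of the path. The calculation gives a reaction energy of -61.6 kcal/mol in electronic energy between the minima at the two ends of the path at B3LYP-D3(BJ)/def2-SVP in the gas phase. A basis as small as def2-SVP describes oxidised sulfur poorly. This step's reaction energy is better taken from ωB97M-V/def2-TZVP, which on the same geometries gives -52.0 kcal/mol.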